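The forecaster could see two drawn molecules, the list of bonds that change, and the name of the method; no length, no energy and no bond order lay before it. The reaction is `Br[C:8]#[N+:3][O-:1].COC[CH:5]=[CH2:4]>>COC[C@H:5]1[C:8](Br)=[N:3][O:1][CH2:4]1`. As drawn, one molecule is a linear chain of bromine, carbon, nitrogen and oxygen, with a formal positive charge on N3 and a formal negative charge on O1. The other is a terminal alkene whose inner carbon C5 bears a methoxymethyl group, while C4 is a methylene end. For what comes below, partner A is `[O-:1][N+:3]#[C:8]Br`, which bears O1, N3 and C8, and partner B is `[CH2:4]=[CH:5]COC`, which bears C4 and C5. Two new bonds close a ring: C8-C5 forms and O1-C4 forms. In the drawn product the triple bond C8-N3 drops to a double bond and the double bond C5-C4 drops to a single bond. The product ring holds five atoms, with bromine still on C8 and the methoxymethyl group still on C5.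

From these structures the forecaster reasoned that both bonds would close in a single event but unevenly. It expected the carbon-carbon bond to run ahead of the carbon-oxygen bond, so that C8-C5 should be the shorter of the two contacts at the saddle point and O1-C4 the longer. On the barrier, the forecaster argued that bromine would make its molecule somewhat more electrophilic and would stabilise it slightly, which should push the barrier up a little. The forecaster judged the alkene to be unactivated, so the height was expected to be moderate. The methoxymethyl group was thought to do little electronically. Both forming bonds were expected to remain long against their final values, and the forecaster concluded that the transition state would be early.

Geometry comes before energy. The optimised saddle point, in which the reacting atoms form a ring of five atoms, is marked by a single imaginary frequency of 368i cm-1, and along the path the bonds change in one stage. On the carbon-carbon side it has C8-C5 at 2.28 Å at the transition state, to be set beside C8-C5 at 1.52 Å at the product end of the path. The blind forecast of 2.20 Å for C8-C5 at the transition state is 0.08 Å shorter than the calculated value and counts as a hit. On the oxygen side the same structure shows O1-C4 at 2.32 Å, and the finished ring has O1-C4 at 1.45 Å at the product end of the path. For this contact, the blind forecast of 2.42 Å for O1-C4 at the transition state is 0.10 Å longer than the calculated value and counts as a hit.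

How far has the bonding come at these distances? A convention is needed here: by bond order is meant the Wiberg bond order in the IAO basis, by charge the IAO charge, at B3LYP-D3(BJ)/def2-SVP. In these terms, the bond order of C8-C5 at the transition state, 0.26, and that of O1-C4, 0.22, are about the same. Measured against the whole change, the two forming bonds have made 25% of their change in bond order on average at the transition state. The alkene bond keeps a bond order of 1.67 for C5-C4, and the chain of partner A keeps a bond order of 2.07 for C8-N3. As to the position of the saddle point, the blind forecast that the transition state would be early holds: this is an early transition state.

There remains the question of height. For the energies, the level is M06-2X/def2-TZVP//B3LYP-D3(BJ)/def2-SVP in the gas phase and the energies are given in electronic energy, unless something else is named; a barrier is counted from the separated molecules. The whole reaction has a -54.9 kcal/mol reaction energy in electronic energy between the separate, relaxed molecules of the two sides at M06-2X/def2-TZVP//B3LYP-D3(BJ)/def2-SVP in the gas phase. At the level of the geometry, the 15.7 kcal/mol of electronic energy to distort partner A, the 4.8 kcal/mol of electronic energy to distort partner B and the electronic interaction energy of -14.6 kcal/mol between them add up to the barrier of 5.9 kcal/mol in electronic energy above the separated molecules at B3LYP-D3(BJ)/def2-SVP in the gas phase. The single-point calculation on that geometry yields a barrier in electronic energy above the separated molecules at M06-2X/def2-TZVP//B3LYP-D3(BJ)/def2-SVP in the gas phase that comes to 13.9 kcal/mol. The blind forecast of 12.0 kcal/mol for the barrier in electronic energy above the separated molecules at M06-2X/def2-TZVP//B3LYP-D3(BJ)/def2-SVP in the gas phase lies 1.9 kcal/mol under the calculated value and counts as a hit.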